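Take a look at the step as drawn, and at what sits on each reacting atom: `COC(=O)[C:9]#[C:7][CH2:5][O:1][CH:4]=[CH2:2]>>COC(=O)[C:9]([CH2:2][CH:4]=[O:1])=[C:7]=[CH2:5]`. Start at the ester end. C9 is an alkyne carbon, and it carries the methyl ester group directly. Its partner in the triple bond, C7, bears no group of its own; its neighbours are C9 and C5. And what is C5? A methylene, the link between the alkyne and the oxygen O1. On the other side of O1 stands a vinyl group: C4 bears one hydrogen and is joined to O1, and C2 is the terminal methylene of that double bond. How many groups beyond hydrogen do the six reacting atoms carry? One, the ester on C9. The reactant, `C=COCC#CC(=O)OC`, is thus an ether whose oxygen holds a vinyl group on one side and, on the other, a propargyl group with the ester at its alkyne end.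

The step drawn here, read from left to right, is a propargyl Claisen-type [3,3]-sigmatropic rearrangement to an allene.

What has to happen to reach the product, `[CH2:5]=[C:7]=[C:9]([CH2:2][CH:4]=[O:1])C(=O)OC`? The two ends of the chain join: C2-C9 is the new bond, between the vinyl methylene and the ester-bearing alkyne carbon. Elsewhere in the chain, O1-C5 breaks, and the ether link is lost. That makes one bond formed and one broken. Four further bonds change their order. C4-O1 rises to a double bond, and O1 becomes the oxygen of an aldehyde. C2-C4 drops to a single bond. C5-C7 rises to a double bond. C7-C9 drops from a triple to a double bond.

And what do you hold at the end? C7 is now the central carbon of an allene, flanked by C5, a terminal methylene, and by C9. C9 still carries the ester group, and now also C2, a methylene that links it to the aldehyde carbon C4. At the saddle point, the atoms O1, C2, C4, C5, C7 and C9 form a ring of six atoms.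

A bond's progress is the share made of its change in Wiberg bond order from end to end of the path; the energies, electronic, in the gas phase, at B3LYP-D3(BJ)/def2-SVP, count from the minimum at the reactant end of the path. This step's barrier is 25.5 kcal/mol and its reaction energy -27.7 kcal/mol. At the saddle point C2-C9 measures 2.00 Å (bond order 0.43) and O1-C5 measures 1.54 Å (bond order 0.77). At the saddle point the two forming and breaking bonds have come 31% of their way on the mean; its class, 120 steps computed alike, has a median of 38%, with eight of ten from 32% to 41%: this step lies at the lower edge of that span. Up to a reaction energy of -24.9 kcal/mol, their median, these steps make up the more downhill half, with saddle points at a median of 37%; the other half at 40%: in this class the bonds have come less far at the saddle points of the more downhill steps; this step is of the more downhill half. The 67 classes computed alike, cut in three by their median reaction energies: in the most downhill third (-108.7 kcal/mol to -36.2 kcal/mol) the classes' saddle points lie at a median of 25%, in the middle third at 38%, in the third at the uphill end (-15.5 kcal/mol to +29.5 kcal/mol) at 49%; this step's class, at -24.9 kcal/mol, is of the middle third; for related steps textbooks know this direction, the more downhill the earlier the saddle point, as the Hammond postulate.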